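`O=[S:6]1(=O)[CH2:2][CH:8]=[CH:3][C@@H:1]1c1cccc(F)c1`

C1 of `O=[S:6]1(=O)[CH2:2][CH:8]=[CH:3][C@@H:1]1c1cccc(F)c1` carries a 3-fluorophenyl group, C1 of `O=S1(=O)CC=C[C@H]1Br` a bromo group, and nothing else differs between the two structures. Both reactants are five-membered rings that hold one carbon-carbon double bond and one sulfur atom carrying two oxygens. The 3-fluorophenyl member reacts as `O=[S:6]1(=O)[CH2:2][CH:8]=[CH:3][C@@H:1]1c1cccc(F)c1>>O=[S:6]=O.Fc1cccc(/[CH:1]=[CH:3]\[CH:8]=[CH2:2])c1`, and the bromo member reacts in the same way. C1-S6 breaks and C2-S6 breaks, and sulfur dioxide leaves. In the carbon chain that remains, C2-C8 rises to a double bond, C3-C1 rises to a double bond, and C8-C3 drops to a single bond. The varied group thus stands directly on an atom that loses a bond. C2, the other carbon that loses its bond to S6, carries only hydrogens.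

How high is the barrier with each group? How far has each carbon-sulfur bond come at the transition state? What charge sits on the reacting atoms?

Barriers are counted from the reactant at its lowest located minimum; unless something else is named they are given in electronic energy, in the gas phase, at ωB97M-V/def2-TZVP//B3LYP-D3(BJ)/def2-SVP. For this pair, from the 3-fluorophenyl member to the bromo member the barrier in electronic energy above the reactant at its lowest located minimum at ωB97M-V/def2-TZVP//B3LYP-D3(BJ)/def2-SVP in the gas phase goes up by 1.6 kcal/mol, from 34.7 kcal/mol to 36.3 kcal/mol. For comparison, the barrier in electronic energy above the reactant at its lowest located minimum at B3LYP-D3(BJ)/def2-SVP in the gas phase for the bromo member, 21.7 kcal/mol, is higher than that for the 3-fluorophenyl member, 19.2 kcal/mol.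

Now the transition states. Bond orders are Wiberg bond orders in the IAO basis and charges are IAO charges, at B3LYP-D3(BJ)/def2-SVP. The transition state is central in both members. The bond at the varied carbon is the one to ask about next. The calculation finds that the share of its change in bond order that C1-S6 has made at the transition state of the bromo member, 56%, is smaller than that at the transition state of the 3-fluorophenyl member, 66%. At the unsubstituted end of the ring, the share of its change in bond order that C2-S6 has made at the transition state of the 3-fluorophenyl member, 48%, is smaller than that at the transition state of the bromo member, 54%. Inside a single structure, at the transition state of the bromo member, C1-S6 and C2-S6 are about equally far along.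

Then the charges on the atoms whose bonds break. At the varied carbon, the charge on C1 at the transition state of the 3-fluorophenyl member, -0.15 e, is more positive than that at the transition state of the bromo member, -0.26 e. At the opposite carbon, the charge on C2 at the transition state of the 3-fluorophenyl member, -0.34 e, and that at the transition state of the bromo member, -0.32 e, are about the same. The sulfur atom between them, S6, carries a charge of 1.49 e on S6 at the transition state of the 3-fluorophenyl member and a charge of 1.51 e on S6 at the transition state of the bromo member.

Both steps end in sulfur dioxide and a diene, `C=C/C=C\c1cccc(F)c1` in the one case and `C=C/C=C\Br` in the other. In the calculation, the reaction energy in electronic energy between the separate, relaxed molecules of the two sides at ωB97M-V/def2-TZVP//B3LYP-D3(BJ)/def2-SVP in the gas phase for the 3-fluorophenyl member, 15.9 kcal/mol, is higher than that for the bromo member, 12.7 kcal/mol.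

Does the share of bond change at C1-S6 go along with the barrier in this pair?

In this pair the lower barrier in electronic energy above the reactant at its lowest located minimum at ωB97M-V/def2-TZVP//B3LYP-D3(BJ)/def2-SVP in the gas phase goes with the larger share of its change in bond order that C1-S6 has made at the transition state.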